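Start with what hangs on the double bond in `C/[C:3](=[C:1](\N)[CH:7]=O)[CH2:6]N`. C1 carries an amino group and the aldehyde carbon C7. C3 carries a methyl group and the methylene carbon C6, which in turn bears a second amino group. The products are `N[CH2:6][CH:7]=O` and `C[C:3]#[C:1]N`. To get there, the alkene has to give up one substituent from each end. The C6-C3 bond breaks, the C1-C7 bond breaks, and the C6-C7 bond forms, so that the two departing carbons leave joined to each other. What stays is the C1-C3 unit, drawn as a triple bond in the product, still holding its methyl group and its amino group. The reacting atoms C1, C3, C6 and C7 make up a ring of four atoms at the transition state.

What would one guess from the drawing alone? The forecaster reasoned that breaking two single bonds and making one through so small a ring would be costly, because orbital overlap in the ring should be poor. It expected a barrier above what ordinary pericyclic reactions need. The forecaster thought the amino group on C6 could support positive character on that carbon as C6-C3 stretches, and that the electron density left on C3 would be passed through C1 toward the aldehyde. The forecaster argued that C7 would keep its bond to C1 until a new partner was within reach. It therefore expected C6-C3 to give way before C1-C7. From this ordering the forecaster concluded that the transition state would come late, and that the path would run in two stages through its one transition state.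

Now to the computed path. Two conventions come in front of the numbers: barriers are counted from the minimum at the reactant end of the path; unless something else is named they are given in electronic energy, in the gas phase, at B3LYP-D3(BJ)/def2-SVP. Also, charges are IAO charges and bond orders are Wiberg bond orders in the IAO basis.

The place to look is close to the top of the climb, where the methylene carbon C6 sits between its old partner C3 and its new partner C7, and where the aldehyde carbon's bond to C1 can be checked alongside. There, 51% into the stretch of the path in which the bonds change, the electronic energy at B3LYP-D3(BJ)/def2-SVP in the gas phase stands at 95.3 kcal/mol above the minimum at the reactant end of the path; C6-C7 is 1.91 Å long (bond order 0.50), C6-C3 is 2.27 Å long (0.33), C1-C7 is 1.53 Å long (0.86). The top itself is next door: the transition state comes at 54% of the stretch of the path in which the bonds change. Concerning its position, the blind forecast that the transition state would be late does not hold: judged by how far the bond changes have come, the transition state is central.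

How high is the top? The path's own level yields a barrier in electronic energy above the minimum at the reactant end of the path at B3LYP-D3(BJ)/def2-SVP in the gas phase that comes to 95.8 kcal/mol. A single-point energy on the same geometries returns a barrier in electronic energy above the minimum at the reactant end of the path at ωB97M-V/def2-TZVP//B3LYP-D3(BJ)/def2-SVP in the gas phase that comes to 97.0 kcal/mol. The blind forecast of 65.0 kcal/mol for the barrier in electronic energy above the minimum at the reactant end of the path at B3LYP-D3(BJ)/def2-SVP in the gas phase came out 30.8 kcal/mol too low.

Beyond the top, the bond to watch is C1-C7, the one link still tying the aldehyde fragment to the carbon chain that becomes the alkyne. On the product side, 98% into the stretch of the path in which the bonds change, the electronic energy at B3LYP-D3(BJ)/def2-SVP in the gas phase stands at 54.5 kcal/mol above the minimum at the reactant end of the path; C6-C7 is 1.52 Å long (bond order 0.98), C6-C3 is 2.74 Å long (0.00), C1-C7 is 2.18 Å long (0.16).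

That leaves the question of sequence among the three bonds. For the two that break, C6-C3 is half changed at 44% of the stretch of the path in which the bonds change, while C1-C7 is half changed at 73% of that stretch. As to which of them moves ahead of the other, the blind forecast that C6-C3 would change before C1-C7 along the path holds: along the path C6-C3 changes before C1-C7. The new bond can be placed against the aldehyde carbon's old one as well: along the path C6-C7 changes before C1-C7. On the number of stages, the blind forecast that the path would run in two stages does not hold: along the path the bonds change in one stage.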